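`COC(=O)[C:9]1=[CH:2]CC[CH:5]=[CH:4]1.[CH2:7]=[O:3]>>COC(=O)[C:9]1=[CH:4][C@H:5]2CC[C@@H:2]1[O:3][CH2:7]2`

`C[C:9]1=[CH:2]CC[CH:5]=[CH:4]1.[CH2:7]=[O:3]>>C[C:9]1=[CH:4][C@@H:5]2CC[C@H:2]1[O:3][CH2:7]2`

Each of the two reactions drawn here, read from left to right, is a hetero-Diels-Alder reaction of a diene with a heterodienophile.

The single change between the two structures is the group on C9: an ester group in the methoxycarbonyl member, a plain methyl group in the methyl member. Each member's diene is a six-membered carbon ring with two conjugated double bonds and two methylene carbons. Those double bonds are C9-C2 and C5-C4, linked by the single bond C4-C9, and C2 and C5 are the ends of the diene. The partner in both members is formaldehyde, with its double bond C7-O3. Two bonds form: C5-C7 and C2-O3. In the same step C7-O3 drops to a single bond, C9-C2 drops to a single bond, C5-C4 drops to a single bond, and C4-C9 rises to a double bond. The changed group therefore sits on an atom that takes on no new partner. C9 stands right next to C2, the atom that gains the bond to oxygen. Each product is a bicyclic ether with C2 and C5 as bridgeheads, joined by three two-atom bridges: O3-C7, the two methylene carbons, and C9-C4, the double bond that carries the group.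

One set of geometries, from B3LYP-D3(BJ)/def2-SVP, serves both levels; two barriers that lie 1.0 kcal/mol or less apart count as too close to call; the barriers are given in electronic energy, in the gas phase; either member's barrier starts from the separated molecules.

At B3LYP-D3(BJ)/def2-SVP the calculation gives 13.7 kcal/mol for the methoxycarbonyl member and 15.8 kcal/mol for the methyl member: the two lie 2.1 kcal/mol apart, and the methoxycarbonyl member has the lower barrier.

The methoxycarbonyl member's barrier stands at 17.0 kcal/mol and the methyl member's at 19.2 kcal/mol at B3LYP-D3(BJ)/def2-TZVP: the methoxycarbonyl member has the lower barrier, by 2.2 kcal/mol.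

The methoxycarbonyl member's barrier moves by +3.3 kcal/mol from B3LYP-D3(BJ)/def2-SVP to B3LYP-D3(BJ)/def2-TZVP, the methyl member's by +3.4 kcal/mol; the gap between the two, counted as the methyl member's barrier less the methoxycarbonyl member's, changes from +2.1 kcal/mol to +2.2 kcal/mol, by 0.1 kcal/mol.

Among 509 counted pairs that 516 reactions of the class form, the same change of level moves a barrier by 3.8 kcal/mol in the median and a pair's gap by 0.3 kcal/mol, sizes without sign; eight of ten gaps move by 0.9 kcal/mol or less; the order that is called at B3LYP-D3(BJ)/def2-SVP, in 357 pairs, stands at B3LYP-D3(BJ)/def2-TZVP in 334, is turned round in 1 and is too close to call in 22; the count takes in this pair too.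

As for a further pair of this class, carry the gap over from B3LYP-D3(BJ)/def2-SVP to B3LYP-D3(BJ)/def2-TZVP unchanged and allow 0.9 kcal/mol, which covers eight cases of ten; the barriers themselves move at least twice as far: 3.8 kcal/mol in the median against 0.3 kcal/mol; these numbers are on the change of level alone, not on how true either level is.

With 0.1 kcal/mol, the move of this pair's gap lies within the allowance of 0.9 kcal/mol; the order of the two holds, with the methoxycarbonyl member the lower at B3LYP-D3(BJ)/def2-SVP as at B3LYP-D3(BJ)/def2-TZVP.

How often such an estimate holds was counted on some computed cases of the class; for further cases it may hold less often.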